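`[cH:7]1[cH:3][n:2][n:4][cH:8][n:10]1.C[C:11](C(F)(F)F)=[CH2:1]`

Which bonds, C3-C11 and C8-C1 among them, have to be made or broken in `[cH:7]1[cH:3][n:2][n:4][cH:8][n:10]1.C[C:11](C(F)(F)F)=[CH2:1]>>C[C@@:11]1(C(F)(F)F)[C@@H:3]2[CH:7]=[N:10][C@@H:8]([N:4]=[N:2]2)[CH2:1]1`? As drawn, from left to right, this step is a Diels-Alder reaction of an azine with an alkene.

What are the two molecules? The azine is `[cH:7]1[cH:3][n:2][n:4][cH:8][n:10]1`, a six-membered ring of three carbons and three nitrogens. Walking round it gives C3, N2, N4, C8, N10, C7 and back to C3. Each of the three ring carbons carries one hydrogen and no other group. The alkene is `[CH2:1]=[C:11](C)C(F)(F)F`, with a methylene end, C1, double-bonded to a fully substituted carbon, C11.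

What stands at the reacting atoms? C3 holds one hydrogen, and its ring neighbours are N2 and C7. C8 holds one hydrogen as well, and its ring neighbours are N4 and N10. So C3 has one nitrogen beside it and C8 has two. C1 holds two hydrogens. C11 holds the methyl group and the trifluoromethyl group, and no hydrogen.

Which atoms join? C3-C11 forms, linking the ring carbon with one nitrogen neighbour to the substituted end of the alkene. C8-C1 forms, linking the ring carbon that stands between two nitrogens to the methylene end. These two are the new bonds of the step, and no bond breaks outright.

What becomes of the bonds around them? C11-C1 drops to a single bond. In the ring, C3-N2, N4-C8, C7-C3 and C8-N10 each drop to a single bond. N2-N4 rises to a double bond, and C7-N10 rises to a double bond. That makes seven bonds that change in order alone.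

What does the product look like? It is `C[C@:11]1(C(F)(F)F)[CH2:1][C@H:8]2[N:10]=[CH:7][C@@H:3]1[N:2]=[N:4]2`, a bicyclic molecule. C3 and C8 are its bridgeheads, each still carrying its hydrogen. Three bridges of two atoms each link them: N2 and N4, C7 and N10, C11 and C1. All three nitrogens of the azine remain in the skeleton. The methyl group and the trifluoromethyl group remain on C11, which is now bonded to C3 and C1 as well.

A bond's progress is the share made of its change in Wiberg bond order from end to end of the path; the energies, electronic, in the gas phase, at B3LYP-D3(BJ)/def2-SVP, count from the complex of the two partners. The step has a barrier of 23.9 kcal/mol and a reaction energy of -7.7 kcal/mol. The saddle point in numbers: C3-C11 2.21 Å (bond order 0.36) and C8-C1 2.07 Å (bond order 0.43).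

At the saddle point the two forming bonds have come 42% of their way on the mean; its class, 210 steps computed alike, has a median of 42%, with eight of ten from 39% to 44%: this step lies inside that span. Of these steps the half with a reaction energy of -7.0 kcal/mol or under has its saddle points at a median of 41%, the other half at 43%: in this class the bonds have come less far at the saddle points of the more downhill steps; this step is of the more downhill half. Three classes computed alike, in the order of their median reaction energies, each with that median and with the median of how far the bonds have come at its saddle points: a diimide reduction of an alkyne, 67 steps: -89.5 kcal/mol, 15%; a hetero-Diels-Alder reaction of a diene with a heterodienophile, 614 steps: -15.4 kcal/mol, 43%; this step's class, 210 steps: -7.0 kcal/mol, 42%. For steps of this kind the more reliable ωB97M-V/def2-TZVP puts the reaction energy about 6 kcal/mol lower than B3LYP-D3(BJ)/def2-SVP does, which would make it about -14 kcal/mol for this step. At ωB97M-V/def2-TZVP the median reaction energy for this step's class would be about -13 kcal/mol in place of -7.0 kcal/mol.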